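The reactant `COC([CH2:2][CH2:3][Se@:4](C)=[O:1])OC` has a methyl group and the oxygen O1 on selenium Se4. Se4 is also joined to the methylene carbon C3, and C3 is joined to C2, which bears H2 and the central carbon of a dimethyl acetal. The reaction as drawn is `COC(OC)[CH2:2][CH2:3][Se@:4](C)=[O:1]>>COC(OC)[CH:2]=[CH2:3].C[Se:4][OH:1]`.

As drawn, from left to right, this step is a selenoxide syn elimination.

In the same step H2-O1 forms, H2-C2 breaks, C3-Se4 breaks, O1-Se4 drops to a single bond, and C2-C3 rises to a double bond. The forecaster pictured all these changes passing through one cyclic arrangement with no intermediate. The forecaster judged the C3-Se4 bond long and weak and the oxygen on selenium strongly basic. It reasoned that the acetal group would help only a little through the emerging double bond. The forecaster concluded that the step should be facile. For the reaction energy, the forecaster reasoned that the weak C3-Se4 bond and the H2-C2 bond would be traded for a new pi bond at C2-C3 and a strong H2-O1 bond. It expected the new H2-O1 bond and the loss of the polar selenoxide to make the step moderately exothermic.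

How high is the climb, then? For the numbers that follow, unless something else is named, an energy here is an electronic energy at ωB97M-V/def2-TZVP on geometries from B3LYP-D3(BJ)/def2-SVP in the gas phase, and a barrier is counted from the reactant at its lowest located minimum. The calculation finds a barrier in electronic energy above the reactant at its lowest located minimum at ωB97M-V/def2-TZVP//B3LYP-D3(BJ)/def2-SVP in the gas phase that comes to 25.4 kcal/mol. The blind forecast of 20.0 kcal/mol for the barrier in electronic energy above the reactant at its lowest located minimum at ωB97M-V/def2-TZVP//B3LYP-D3(BJ)/def2-SVP in the gas phase came out 5.4 kcal/mol too low.

This is the bare electronic figure, and other kinds of energy can be quoted for the same saddle point. Adding zero-point energy brings a barrier in electronic energy with zero-point energy above the reactant at its lowest located minimum at ωB97M-V/def2-TZVP//B3LYP-D3(BJ)/def2-SVP in the gas phase that comes to 21.6 kcal/mol. For enthalpy the calculation has a barrier in enthalpy above the reactant at its lowest located minimum at ωB97M-V/def2-TZVP//B3LYP-D3(BJ)/def2-SVP in the gas phase that comes to 21.6 kcal/mol. The harmonic treatment of free energy yields a barrier in free energy (harmonic, 1 atm) above the reactant at its lowest located minimum at ωB97M-V/def2-TZVP//B3LYP-D3(BJ)/def2-SVP in the gas phase that comes to 21.1 kcal/mol.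

The treatment of low modes after Grimme gives each vibration an entropy between that of a harmonic oscillator and that of a free rotor, closer to the rotor the softer the vibration, and it leaves zero-point energy and enthalpy harmonic. With that treatment the step shows a barrier in free energy (low modes after Grimme, 1 atm) above the reactant at its lowest located minimum at ωB97M-V/def2-TZVP//B3LYP-D3(BJ)/def2-SVP in the gas phase that comes to 21.4 kcal/mol. At the geometry level, going from electronic energy to free energy (low modes after Grimme, 1 atm) at B3LYP-D3(BJ)/def2-SVP in the gas phase lowers the barrier, counted from the reactant at its lowest located minimum, by 4.0 kcal/mol.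

The standard state comes next, and the harmonic treatment there yields a barrier in free energy (harmonic, 1 M) above the reactant at its lowest located minimum at ωB97M-V/def2-TZVP//B3LYP-D3(BJ)/def2-SVP in the gas phase that comes to 21.1 kcal/mol. With the Grimme treatment of low modes the step shows a barrier in free energy (low modes after Grimme, 1 M) above the reactant at its lowest located minimum at ωB97M-V/def2-TZVP//B3LYP-D3(BJ)/def2-SVP in the gas phase that comes to 21.4 kcal/mol.

A further question is where the count begins. The minimum at the reactant end of the path is a starting point of its own, and from it the calculation counts a barrier in electronic energy above the minimum at the reactant end of the path at ωB97M-V/def2-TZVP//B3LYP-D3(BJ)/def2-SVP in the gas phase that comes to 25.4 kcal/mol.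

Where does the step lead? The path ends with a reaction energy of -4.8 kcal/mol in electronic energy between the minima at the two ends of the path at ωB97M-V/def2-TZVP//B3LYP-D3(BJ)/def2-SVP in the gas phase. The geometry level returns a reaction energy of -8.2 kcal/mol in electronic energy between the minima at the two ends of the path at B3LYP-D3(BJ)/def2-SVP in the gas phase. The calculation also has a reaction energy of 3.9 kcal/mol in electronic energy between the separate, relaxed molecules of the two sides at ωB97M-V/def2-TZVP//B3LYP-D3(BJ)/def2-SVP in the gas phase. The blind forecast of -9.0 kcal/mol for the reaction energy in electronic energy between the separate, relaxed molecules of the two sides at ωB97M-V/def2-TZVP//B3LYP-D3(BJ)/def2-SVP in the gas phase came out 12.9 kcal/mol too low.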